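Start with the drawing: `C[c:4]1[n:1][n:11][cH:3][n:9][n:10]1.[CH:2]#[CH:6]>>C[C@@:4]12[N:1]=[N:11][C@@H:3]([N:9]=[N:10]1)[CH:6]=[CH:2]2`. The ring `C[c:4]1[n:1][n:11][cH:3][n:9][n:10]1` holds four nitrogens and two carbons. Its C4 carries a methyl group and its C3 a hydrogen, and these two carbons are where the alkyne attaches. C4-C2 forms and C3-C6 forms, and the ring becomes a bridged bicycle.

One thing differs between the two reactions, and it sits on the alkyne. The hydrogen member uses plain `C#C`, and the dimethoxyboryl member uses `C#CB(OC)OC`. The new group stands directly on C6, one of the two reacting alkyne carbons, while C2 carries a hydrogen in both.

The forecaster reasoned that the ring would be poor in electrons and that the alkyne would have to push density into it. The empty orbital on boron would pull density out of the triple bond, and that should count against the reaction. The forecaster argued that the two oxygens would feed their lone pairs into boron and blunt that pull. The group would also make C2 and C6 inequivalent, and the forecaster judged that this polarization would let the new bonds form unevenly. The boron should also find a ring nitrogen lone pair as the partners approach, and that contact should draw them together. The forecaster concluded that the boryl alkyne would react over the lower barrier, and it guessed a figure for the gap.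

What follows is electronic energy at ωB97M-V/def2-TZVP on geometries from B3LYP-D3(BJ)/def2-SVP in the gas phase, with each barrier counted from the separated molecules, wherever nothing else is named. For the barriers in the calculation, the blind forecast that the dimethoxyboryl member would have the lower barrier holds: the barrier in electronic energy above the separated molecules at ωB97M-V/def2-TZVP//B3LYP-D3(BJ)/def2-SVP in the gas phase for the hydrogen member, 17.9 kcal/mol, is higher than that for the dimethoxyboryl member, 15.7 kcal/mol. Now the size of the gap: the blind forecast of 3.0 kcal/mol for the gap by which the dimethoxyboryl member would lie below the other, both barriers taken in electronic energy above the separated molecules at ωB97M-V/def2-TZVP//B3LYP-D3(BJ)/def2-SVP in the gas phase, came out 0.8 kcal/mol too large, which counts as a hit. Computed directly, the barrier in electronic energy above the separated molecules at ωB97M-V/def2-TZVP//B3LYP-D3(BJ)/def2-SVP in the gas phase of the dimethoxyboryl member lies 2.2 kcal/mol below that of the hydrogen member.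

Now the two transition states. The boryl group stands on C6. The next bond to ask about is C3-C6. C3-C6 at the transition state of the hydrogen member, 2.16 Å, is shorter than that bond at the transition state of the dimethoxyboryl member, 2.23 Å. Bond orders are Wiberg bond orders in the IAO basis, at B3LYP-D3(BJ)/def2-SVP. On that count, the share of its change in bond order that C3-C6 has made at the transition state of the hydrogen member, 31%, and that at the transition state of the dimethoxyboryl member, 29%, are about the same.

The other new bond is C4-C2, joining the methyl-bearing ring carbon to the alkyne carbon with the hydrogen. C4-C2 at the transition state of the dimethoxyboryl member, 2.08 Å, is shorter than that bond at the transition state of the hydrogen member, 2.20 Å, and the share of its change in bond order that C4-C2 has made at the transition state of the hydrogen member, 30%, is smaller than that at the transition state of the dimethoxyboryl member, 36%.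

Each member can also be read on its own. Within the hydrogen member, C3-C6 at the transition state of the hydrogen member, 2.16 Å, is shorter than C4-C2, 2.20 Å, and at the transition state of the hydrogen member, C3-C6 and C4-C2 are about equally far along. Within the dimethoxyboryl member, C3-C6 at the transition state of the dimethoxyboryl member, 2.23 Å, is longer than C4-C2, 2.08 Å. On position along the path, the transition state is early in both members.

As for where the step ends, the reaction energy in electronic energy between the separate, relaxed molecules of the two sides at ωB97M-V/def2-TZVP//B3LYP-D3(BJ)/def2-SVP in the gas phase for the dimethoxyboryl member, -36.0 kcal/mol, is higher than that for the hydrogen member, -40.6 kcal/mol.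

Does the C3-C6 distance at the transition state go along with the barrier in this pair?

In this pair the lower barrier in electronic energy above the separated molecules at ωB97M-V/def2-TZVP//B3LYP-D3(BJ)/def2-SVP in the gas phase goes with the longer C3-C6 distance at the transition state.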